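Made and broken in `C=N/[CH:6]=[CH:1]\[C:8](=C)[CH:2](O)[CH3:4]>>O[CH:2]=[CH2:4].C=N[CH2:6][CH:1]=[C:8]=C`: C6-H4 is made, C4-H4 and C2-C8 are broken. This step is classed by the bonds that change in it: a carbon-hydrogen bond forms, a carbon-carbon bond breaks, a carbon-hydrogen bond breaks, two carbon-carbon single bonds become double bonds and a carbon-carbon double bond becomes a single bond; the other members are steps that start from one molecule, taken from two public data sets and computed anew, that share this pattern. Of a structure only the changing bonds, and which of them have an atom in common, decide on membership; 10 non-hydrogen atoms is the largest member's size. The reactant is one open-chain molecule, a secondary alcohol. C2 is the alcohol carbon: it bears the hydroxyl group, one hydrogen, C8 and C4, and C4 is a methyl carbon that supplies H4. C8 carries a terminal methylene group through a double bond and is joined to C1 by a single bond. C1 is double-bonded to C6, with C8 and the nitrogen drawn cis across that double bond. C6 bears one hydrogen and the nitrogen of a methylene imine group. H4 leaves C4 and ends on C6, and C2-C8 breaks, which splits the molecule in two. C2-C4 rises to a double bond, C8-C1 rises to a double bond and C6-C1 drops to a single bond. At the saddle point the reacting atoms C6, H4, C4, C2, C8 and C1 form a ring of six atoms. One product is vinyl alcohol, with the hydroxyl group on its new double bond. The other is an allene with C8 as its central carbon, and C6 in it now bears two hydrogens beside the imine nitrogen. Geometries from B3LYP-D3(BJ)/def2-SVP; on them electronic energies in the gas phase, barriers from the minimum at the reactant end of the path. Between M06-2X/def2-TZVP and ωB97M-V/def2-TZVP this step's barrier moves by +2.5 kcal/mol: from 72.2 kcal/mol to 74.7 kcal/mol. The 50 steps of its class computed alike show +1.3 kcal/mol in the median for that change, eight of ten between -0.1 kcal/mol and +2.0 kcal/mol: this step lies over the upper end of that span. Here the allowance outweighs the class's median move, +1.3 kcal/mol; the barrier at ωB97M-V/def2-TZVP of a next step computed alike is estimated by its barrier at M06-2X/def2-TZVP with the class's median added, give or take 1.4 kcal/mol: eight of ten or more of the counted steps lay inside. Taken as it is, this step's barrier at M06-2X/def2-TZVP misses the one at ωB97M-V/def2-TZVP by 2.5 kcal/mol; once the median is added the distance is 1.2 kcal/mol (the sum: 73.5 kcal/mol): within the allowance; that allowance is the span's longer side from the median: a step can lie beyond the end nearer the median and within the allowance. The 50 steps counted include this step.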